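By the saddle point, has one of the two new carbon-carbon bonds of this ring come further than the other? The answer has to start from the reaction as drawn: `CC[C:9]#[N+:8][CH2-:3].C/[CH:1]=[CH:2]\C(F)(F)F>>CC[C:9]1=[N:8][CH2:3][C@H:1](C)[C@@H:2]1C(F)(F)F`. As drawn, from left to right, this step is a 1,3-dipolar cycloaddition of a nitrile ylide to an alkene. Partner A is `[CH2-:3][N+:8]#[C:9]CC`, which bears C3, N8 and C9, and partner B is `C/[CH:1]=[CH:2]\C(F)(F)F`, which bears C1 and C2.

In partner A, C3 is a methylene end with a formal negative charge. It is bound to N8, which carries a formal positive charge, and N8 is triple-bonded to C9, which bears an ethyl group. In partner B, a double bond joins C1, which bears a methyl group, to C2, which bears the trifluoromethyl group. Comparing the two sides of the drawing, C9-C2 forms and C3-C1 forms, so two bonds form and none breaks. C2-C1 drops to a single bond, and N8-C9 drops to a double bond. The product is a five-membered ring with one nitrogen in it.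

The new bonds are different in kind. C9-C2 joins the carbon with the ethyl group to the carbon with the trifluoromethyl group, and C3-C1 joins the methylene end to the carbon with the methyl group. How long are these two contacts at the saddle point? Is there any stop on the way to the product? What does each partner pay to get into shape, and how high is the climb?

Start with the distances. The optimised saddle point has 2.46 Å for C9-C2 and 2.53 Å for C3-C1 at the transition state. Set against these, the product end of the path has a C9-C2 distance of 1.53 Å at the product end of the path and a C3-C1 distance of 1.55 Å.

Distance is one measure of progress; what does the electronic structure say? Here, bond orders are Wiberg bond orders in the IAO basis and charges are IAO charges, at B3LYP-D3(BJ)/def2-SVP. The saddle point carries a bond order of 0.19 for C9-C2 at the transition state and a bond order of 0.23 for C3-C1. The two forming bonds have made 21% of their change in bond order on average. That settles the opening question: C3-C1 and C9-C2 are about equally far along at the transition state.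

And what of C2-C1 and C3-N8, whose computed order falls along the path, although C3-N8 is drawn as a single bond on both sides? The same structure has a bond order of 1.66 for C2-C1 at the transition state and a bond order of 1.44 for C3-N8.

Where does all this place the saddle point, and is there a stop? This is an early transition state, and the path runs in one stage.

Energies enter from here on, and unless something else is named, an energy here is an electronic energy at ωB97M-V/def2-TZVP on geometries from B3LYP-D3(BJ)/def2-SVP in the gas phase, and a barrier is counted from the complex of the two partners.

Which partner gives electrons to the other? The frontier orbitals are the place to ask, and for these two molecules the gap from the HOMO of partner B to the LUMO of partner A at B3LYP-D3(BJ)/def2-SVP, 7.7 eV, is larger than the gap from the HOMO of partner A to the LUMO of partner B at B3LYP-D3(BJ)/def2-SVP, 4.6 eV.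

What does it cost to bend each partner into its shape at the saddle point? The electronic distortion energy of partner A at B3LYP-D3(BJ)/def2-SVP in the gas phase, 9.3 kcal/mol, is larger than that of partner B, 4.3 kcal/mol. And how strongly do the two bent partners attract each other? The calculation finds an electronic interaction energy of -15.4 kcal/mol between the two distorted partners at the transition state at B3LYP-D3(BJ)/def2-SVP in the gas phase.

How high is the climb, and does its height hang on the choice of method? In the calculation, the barrier in electronic energy above the complex of the two partners in the gas phase, always with the saddle point and the minima on both sides as optimised at B3LYP-D3(BJ)/def2-SVP, comes to 5.4 kcal/mol at B3LYP-D3(BJ)/def2-SVP, 3.9 kcal/mol at PBE0-D3(BJ)/def2-SVP, 4.1 kcal/mol at PBE0-D3(BJ)/def2-TZVP, 6.9 kcal/mol at ωB97X-D/6-311+G(d,p) and 6.7 kcal/mol at ωB97M-V/def2-TZVP.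

Where does the step end? The computed path places its end at a reaction energy in electronic energy between the minima at the two ends of the path at ωB97M-V/def2-TZVP//B3LYP-D3(BJ)/def2-SVP in the gas phase that comes to -74.5 kcal/mol.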